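`c1(C(N2C[C@H]3CN(C[C@H]3C2)C(C(c2c3c([nH]c2)[c:2]([Cl:3])ncc3OC)=O)=O)=O)ccccc1.C[NH:9]C`

Two bonds change on this board, C2-N9 and C2-Cl3, and we write the step out as drawn: `c1(C(N2C[C@H]3CN(C[C@H]3C2)C(C(c2c3c([nH]c2)[c:2]([Cl:3])ncc3OC)=O)=O)=O)ccccc1.C[NH:9]C>>O(c1c2c(C(=O)C(N3C[C@@H]4[C@H](C3)CN(C(c3ccccc3)=O)C4)=O)c[nH]c2[c:2](nc1)[NH+:9](C)C)C.[Cl-:3]`. C2-N9 forms and C2-Cl3 breaks. As drawn, the step is an attack of a neutral amine at a chlorine-bearing heteroaryl carbon. In the substrate, C2 is a ring carbon beside the ring nitrogen and carries Cl3; in the dimethylamine, N9 carries two methyl groups and one hydrogen. In the product, N9 is bonded to C2, keeps its hydrogen and bears a positive formal charge, and Cl3 stands apart as an anion. How high is the saddle point between these two pictures? And when we say the barrier, which number do we mean, given that one saddle point carries several, all correct?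

Let us fix our setting before any number: the zero is the isolated molecules, with gas-phase electronic energy, unless noted. The origin of both geometries and energies is the neural network potential OrbMol v2. We begin with the bare electronic energy, where the calculation gives the saddle point a barrier that comes to 27.4 kcal/mol in electronic energy above the separate molecules. The path began from one starting conformer.

Now we turn to free energy. The treatment of low modes after Grimme gives each vibration an entropy between that of a harmonic oscillator and that of a free rotor, the softer the vibration the closer to the rotor, and it leaves zero-point energy and enthalpy harmonic. In free energy we write down a barrier that comes to 40.9 kcal/mol in free energy (Grimme's treatment of low modes, 298 K, 1 atm) above the separate molecules. On the scale of free energy, the barrier counted from the separate molecules is 13.5 kcal/mol higher than in electronic energy.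

Next, from where do we count? With two partners we have two candidates: the molecules apart, or the two lying together in one minimum. Taking the second, the calculation gives a barrier that comes to 34.1 kcal/mol in electronic energy above the complex of both partners. From the complex of the two partners the electronic barrier is 6.7 kcal/mol higher than from the separated molecules. In free energy we then write a barrier that comes to 35.3 kcal/mol in free energy above the two partners' complex.

Where does the step lead, then? The step has a reaction energy that comes to -3.2 kcal/mol in electronic energy between the path's two minima, where the products lie together as an ion pair (from the complex, not from the isolated molecules). The potential approximates ωB97M-V/def2-TZVPD. The energy of the saddle point was lowered by three tenths of a kcal/mol, a shift fitted to DFT on similar steps.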